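Question: how high is the barrier of `[CH2:1]=[CH:7][CH:5]=[CH2:2].Fc1ccc(C[CH:3]=[O:4])cc1>>Fc1ccc(C[C@H:3]2[CH2:1][CH:7]=[CH:5][CH2:2][O:4]2)cc1`, how long are its two forming bonds at the transition state, and what does that transition state look like?

The forecaster could see the structures and the bonds that change, but it could see no number from the calculation. The step drawn here, read from left to right, is a hetero-Diels-Alder reaction of a diene with a heterodienophile. Partner A is `[CH2:1]=[CH:7][CH:5]=[CH2:2]`, which bears C1, C2, C5 and C7, and partner B is `[O:4]=[CH:3]Cc1ccc(F)cc1`, which bears C3 and O4. The drawing shows C1-C3 and C2-O4 as the new bonds, and they close a six-membered ring of C1, C7, C5, C2, O4 and C3. C7-C5 rises to a double bond, while C1-C7, C5-C2 and C3-O4 each drop to a single bond.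

The forecaster reasoned that the carbonyl was not activated, since it carried only an alkyl arm and the fluorine stood too far away to withdraw much from it. The forecaster reasoned that the diene had no donor groups either. The interaction of the highest occupied orbital of the diene with the empty orbital of the carbonyl should then be weak. From this the forecaster inferred a barrier above what an activated partner would give. It reasoned that the carbonyl carbon was the electrophilic end and that the diene terminus was the nucleophilic one. The lone pairs of oxygen should repel the approaching diene terminus, so C2-O4 was expected to be the longer partial bond and C1-C3 the shorter. The forecaster judged the transition state to be central between separated reactants and product.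

Now the calculation. The path runs in one stage. The optimised transition state has C1-C3 at 2.02 Å at the transition state. The forecast of 2.05 Å for C1-C3 came out 0.03 Å too long, which counts as a hit. At the oxygen end of the ring it has C2-O4 at 2.06 Å. The forecast of 2.30 Å for C2-O4 came out 0.24 Å too long. The finished ring has C1-C3 at 1.55 Å at the product end of the path and C2-O4 at 1.42 Å.

How far have the bonds come at the saddle point? The bond orders are of Wiberg's kind, in the IAO basis and the charges are IAO charges, at B3LYP-D3(BJ)/def2-SVP. The forming pair stands at C1-C3 with a bond order of 0.49 at the transition state and C2-O4 with a bond order of 0.34. Along the diene chain the computed structure has C1-C7 with a bond order of 1.41, C7-C5 with a bond order of 1.41 and C5-C2 with a bond order of 1.49. The carbonyl bond has C3-O4 with a bond order of 1.44. C1-C3 has made 49% of its change in bond order, and C2-O4 has made 35% of its change in bond order. The two forming bonds have made 42% of their change in bond order on average. The blind forecast that the transition state would be central holds: this is a central transition state.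

That leaves the energy. What follows is electronic energy at ωB97M-V/def2-TZVP on geometries from B3LYP-D3(BJ)/def2-SVP in the gas phase, with each barrier counted from the separated molecules, wherever nothing else is named. Between the two ends of the step stands a -28.5 kcal/mol reaction energy at ωB97M-V/def2-TZVP//B3LYP-D3(BJ)/def2-SVP in the gas phase, in electronic energy, between the separate, relaxed molecules of the two sides. The cost of reaching the saddle point can be split into its parts: the 27.0 kcal/mol of electronic energy to distort partner A, the 15.6 kcal/mol of electronic energy to distort partner B and the electronic interaction energy of -24.9 kcal/mol between them add up to the barrier of 17.7 kcal/mol in electronic energy above the separated molecules at B3LYP-D3(BJ)/def2-SVP in the gas phase. The climb comes out as a 24.4 kcal/mol barrier at ωB97M-V/def2-TZVP//B3LYP-D3(BJ)/def2-SVP in the gas phase, in electronic energy, above the separated molecules. The blind forecast of 26.0 kcal/mol for the barrier in electronic energy above the separated molecules at ωB97M-V/def2-TZVP//B3LYP-D3(BJ)/def2-SVP in the gas phase came out 1.6 kcal/mol too high, which counts as a hit.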